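Read the labels in `[H]/N=[CH:8]\[N:3]=[C:9](\N)[NH:1]C>>[H]/N=[CH:8]\[NH:1]C.N[C:9]#[N:3]`: which of N1-C8, C8-N3, N1-C9 and C9-N3 have to be made, and which broken? The steps of one class all share one pattern of changing bonds between the same elements; in this step a carbon-nitrogen bond forms, two carbon-nitrogen bonds break and a carbon-nitrogen double bond becomes a triple bond; the members are steps that start from one molecule, taken from a public data set and computed anew. For the class it counts which bonds change and which of them share an atom, nothing else in the molecule; no member has more than 9 non-hydrogen atoms.

What is the reactant? It is one open chain with no ring in it. C8 carries one hydrogen and a double bond to an imine nitrogen, and a single bond joins it to N3. What does N3 carry? It has a single bond to C8, a double bond to C9 and no hydrogen. C9 bears an amino group and a single bond to N1. N1 carries one hydrogen and a methyl group.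

Now the changes, label by label. N1-C8 forms, joining two atoms that have no bond in the reactant. C8-N3 breaks. N1-C9 breaks. C9-N3 rises to a triple bond. Where are the reacting atoms at the saddle point? N1, C8, N3 and C9 form a ring of four atoms there.

The one reactant gives two products. In one of them, C8 bears N1 in place of N3. In the other, C9 bears the amino group and a triple bond to N3, and N3 is a terminal nitrogen.

One level throughout, B3LYP-D3(BJ)/def2-SVP, gas phase, geometries and harmonic frequencies included; in this class one molecule passes through the saddle point; each barrier is taken from the minimum at the reactant end of the path. Vibrations keep half a quantum each even at absolute zero: the zero-point energy; its change on the way to the saddle point goes into the barrier. -2.0 kcal/mol: that is the correction of this step, whose barrier is 74.3 kcal/mol in electronic energy and 72.3 kcal/mol with zero-point energy. 36 steps counted for the class: a median correction of -2.2 kcal/mol, four in five between -2.9 kcal/mol and -1.9 kcal/mol; this step's correction lies inside that range. For a further step of the class: its electronic barrier less 2.2 kcal/mol, margin 0.7 kcal/mol: enough in at least four of five counted steps. Tried on this step: 74.3 kcal/mol with 2.2 kcal/mol taken off comes to 72.1 kcal/mol; the calculation gives 72.3 kcal/mol: 0.2 kcal/mol off, inside the margin.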